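Reading this the way I read any scheme, I start with the groups on the atoms that react: `C1CC1[N+:8](=[CH2:7])[O-:3].C[C:4]([N+](=O)[O-])=[CH2:9]>>C[C@:4]1([N+](=O)[O-])[O:3][N:8](C2CC2)[CH2:7][CH2:9]1`. As drawn, from left to right, this step is a 1,3-dipolar cycloaddition of a nitrone to an alkene. The left-hand molecule, `[CH2:7]=[N+:8]([O-:3])C1CC1`, has a bare methylene end, C7, double-bonded to N8. N8 carries a formal positive charge, a cyclopropyl ring and the oxygen O3, which has a formal negative charge. The right-hand molecule, `[CH2:9]=[C:4](C)[N+](=O)[O-]`, has its double bond between C9, another bare methylene end, and C4. C4 is the busy end of that alkene, carrying both a methyl group and a nitro group. On the product side, C7-C9 is a new bond, and O3-C4 is a new bond. C7-N8 drops to a single bond. C9-C4 drops to a single bond. The product, `C[C@@:4]1([N+](=O)[O-])[CH2:9][CH2:7][N:8](C2CC2)[O:3]1`, is a saturated ring of five atoms in which the nitrogen and the oxygen sit next to each other. N8 and O3 carry no formal charge there. C4 is a stereocentre, bonded to O3, C9, the methyl carbon and the nitro nitrogen, and it is drawn as one configuration. By reaction energy is meant the difference between the separate, relaxed molecules of the two sides; both levels are run on one set of geometries, from B3LYP-D3(BJ)/def2-SVP; all energies are electronic energies in the gas phase. This step's reaction energy is -28.0 kcal/mol at B3LYP/def2-SVP and -35.1 kcal/mol at B3LYP-D3(BJ)/def2-SVP: the reaction energy shifts by -7.1 kcal/mol. Within the class, over 482 counted steps, the median shift is -7.4 kcal/mol and eight of ten fall between -9.0 kcal/mol and -6.1 kcal/mol; this step is among those counted and lies inside that span. Given a further step of the class, its reaction energy at B3LYP/def2-SVP less 7.4 kcal/mol stands for the one at B3LYP-D3(BJ)/def2-SVP, allowing 1.6 kcal/mol, that span's farthest reach from its median; that margin is on the change of level alone. For this step the rule yields -28.0 kcal/mol less 7.4 kcal/mol, that is -35.4 kcal/mol; the value computed at B3LYP-D3(BJ)/def2-SVP is -35.1 kcal/mol; the two values lie 0.3 kcal/mol apart, inside the margin.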